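`C[C:9](c1c(F)c(F)c(F)c(F)c1F)=[CH2:10].C[C:3](=[O:2])[O:6][OH:8]>>C[C@:9]1(c2c(F)c(F)c(F)c(F)c2F)[CH2:10][O:8]1.C[C:3]([OH:2])=[O:6]`

`C[C:9](c1ccccc1Cl)=[CH2:10].C[C:3](=[O:2])[O:6][OH:8]>>C[C@:9]1(c2ccccc2Cl)[CH2:10][O:8]1.C[C:3]([OH:2])=[O:6]`

The two reactions shown share their class: either one, taken from left to right as drawn, is an epoxidation of an alkene by a peracid (the Prilezhaev reaction).

One group separates the two reactions: the pentafluorophenyl member carries a pentafluorophenyl group on C9 of the alkene where the 2-chlorophenyl member carries a 2-chlorophenyl group. In each reaction the left-hand side holds two molecules: an alkene, with a methyl group and the aryl group on C9 and a methylene end at C10, and peracetic acid, whose chain runs from C3, double-bonded to O2, through O6 to O8, with H8 on O8. The right-hand side also holds two molecules: an epoxide with a three-membered ring, and acetic acid. Three bonds stand on the right-hand side that the left-hand side lacks in both members: C10-O8 and C9-O8, which close the ring on O8, and H8-O2, which makes O2 the hydroxyl oxygen of the acid. Two bonds are gone: O8-H8 and O8-O6. C10-C9 drops to a single bond, C3-O2 drops to a single bond, and O6-C3 rises to a double bond. The changed group sits on C9 on both sides, bonded directly to an atom whose bonds change: an alkene carbon on the left, a ring carbon of the epoxide on the right. In the pentafluorophenyl group, fluorine stands on all five free ring carbons; in the 2-chlorophenyl group, one chlorine stands on a ring carbon next to the carbon bonded to C9. The halogen atoms lie further off.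

Right-hand side less left-hand side, taken between the separate, relaxed molecules of the two sides: that is either member's reaction energy; at neither level is a structure relaxed again: reactants and products stand as optimised at B3LYP-D3(BJ)/def2-SVP; reaction energies are ranked with their signs, the more negative being the lower, and not ranked at 1.0 kcal/mol or less apart; the reaction energies compared are electronic ones, for the gas phase. At B3LYP/def2-SVP the pentafluorophenyl member shows a reaction energy of -47.7 kcal/mol, the 2-chlorophenyl member one of -50.0 kcal/mol; the two differ by 2.3 kcal/mol, with the 2-chlorophenyl member the lower. The pentafluorophenyl member's reaction energy at B3LYP-D3(BJ)/def2-SVP amounts to -47.7 kcal/mol, the 2-chlorophenyl member's to -50.2 kcal/mol; the 2-chlorophenyl member's reaction energy is the lower of the two, by 2.5 kcal/mol. The 2-chlorophenyl member's reaction energy less the pentafluorophenyl member's equals the energy of an exchange on paper, in which the 2-chlorophenyl member's reaction runs forwards and the pentafluorophenyl member's backwards. On going from B3LYP/def2-SVP to B3LYP-D3(BJ)/def2-SVP the reaction energy of the pentafluorophenyl member shifts by 0.0 kcal/mol, the one of the 2-chlorophenyl member by -0.2 kcal/mol; the difference between the two changes by 0.2 kcal/mol, from -2.3 kcal/mol to -2.5 kcal/mol. The count for this class covers 570 pairs built from 412 reactions: a pair's difference changes by a median of 0.1 kcal/mol, against 0.1 kcal/mol for a reaction energy alone, both as sizes; in eight pairs out of ten the change is 0.2 kcal/mol or less; for the 315 pairs that can be ranked at B3LYP/def2-SVP, the ranking at B3LYP-D3(BJ)/def2-SVP is the same in 309, reversed in none and too close to call in 6; this pair is part of that count. For one more pair from the class, take the difference at B3LYP-D3(BJ)/def2-SVP to be its value at B3LYP/def2-SVP: within 0.2 kcal/mol of that value eight times out of ten; the lower member stays the lower in 309 of 315 pairs that can be ranked; here the difference is no steadier than a single reaction energy, whose median shift is 0.1 kcal/mol against 0.1 kcal/mol; the accuracy of either level is not what these counts test. Carried over unchanged, this pair's difference would be off by 0.2 kcal/mol, within the 0.2 kcal/mol allowed; the 2-chlorophenyl member stays the lower member, at B3LYP/def2-SVP and at B3LYP-D3(BJ)/def2-SVP.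

How often such an estimate holds was counted on some computed cases of the class; for further cases it may hold less often.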